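`Oc1ccc([C@H:7]([CH2:4][CH:1]=[CH2:3])[CH:6]=[CH2:8])cc1`

Six carbons carry every change in this step: C7, C4, C1, C3, C8 and C6. In the reactant `Oc1ccc([C@H:7]([CH2:4][CH:1]=[CH2:3])[CH:6]=[CH2:8])cc1`, C7 holds the hydroxyphenyl ring, an allyl arm that runs C4, C1, C3, and a vinyl arm that runs C6, C8. The two arms end in the terminal methylene carbons C3 and C8, which are unbonded as drawn.

What must happen to reach `Oc1ccc(/[CH:7]=[CH:6]/[CH2:8][CH2:3][CH:1]=[CH2:4])cc1`? C3-C8 forms and C4-C7 breaks. C1-C4 rises to a double bond and C7-C6 rises to a double bond. C3-C1 drops to a single bond and C6-C8 drops to a single bond. The benzylic carbon C7, tetrahedral in the reactant, ends as one end of an alkene attached to the hydroxyphenyl ring, and the chain that leaves it now ends in the alkene between C1 and C4.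

What shape do the reacting atoms take at the top of the path? At the saddle point they form a ring of six atoms, and the optimised structure is a boat. That saddle point and the minima on both sides of it were optimised at B3LYP-D3(BJ)/def2-SVP in the gas phase. The remaining levels are single points on those structures.

How high is the barrier, and how far does the number depend on the level that is named with it? A convention comes before any energy: unless something else is named, an energy here is an electronic energy at B3LYP-D3(BJ)/def2-SVP in the gas phase, and a barrier is counted from the reactant at its lowest located minimum. With that settled, keeping the structures of the saddle point and of the minima on both sides as B3LYP-D3(BJ)/def2-SVP gave them, the barrier in electronic energy above the reactant at its lowest located minimum in the gas phase is 34.3 kcal/mol at B3LYP-D3(BJ)/def2-SVP, 36.2 kcal/mol at B3LYP/def2-SVP, 41.2 kcal/mol at M06-2X/6-31G(d) and 37.0 kcal/mol at PBE0-D3(BJ)/def2-TZVP.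

What does each level give for the energy of reaction? At the geometry's own level the step has a -6.2 kcal/mol reaction energy in electronic energy between the separate, relaxed molecules of the two sides at B3LYP-D3(BJ)/def2-SVP in the gas phase. With the dispersion term left out, the calculation gives a -8.6 kcal/mol reaction energy in electronic energy between the separate, relaxed molecules of the two sides at B3LYP/def2-SVP//B3LYP-D3(BJ)/def2-SVP in the gas phase. The next level returns a -5.6 kcal/mol reaction energy in electronic energy between the separate, relaxed molecules of the two sides at M06-2X/6-31G(d)//B3LYP-D3(BJ)/def2-SVP in the gas phase. The last of the four yields a -5.9 kcal/mol reaction energy in electronic energy between the separate, relaxed molecules of the two sides at PBE0-D3(BJ)/def2-TZVP//B3LYP-D3(BJ)/def2-SVP in the gas phase.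

What is the dispersion term's part in the barrier? Here, at B3LYP-D3(BJ)/def2-SVP, in electronic energy, the D3(BJ) dispersion term lowers the barrier, counted from the reactant at its lowest located minimum, by 1.9 kcal/mol.

Where do the two remaining levels put this barrier against the geometry's own level? For the first of them, set against B3LYP-D3(BJ)/def2-SVP, M06-2X/6-31G(d)//B3LYP-D3(BJ)/def2-SVP raises the barrier, counted from the reactant at its lowest located minimum, by 6.9 kcal/mol, both in electronic energy in the gas phase. For the second, set against B3LYP-D3(BJ)/def2-SVP, PBE0-D3(BJ)/def2-TZVP//B3LYP-D3(BJ)/def2-SVP raises the barrier, counted from the reactant at its lowest located minimum, by 2.7 kcal/mol, both in electronic energy in the gas phase.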